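What has to be known first is simply what is drawn: `FC(F)(F)[C:7]([CH:2]=[C:6]=[O:8])=[O:9].C[C:10](c1cccc(Cl)c1)=[O:3]>>C[C@@:10]1(c2cccc(Cl)c2)[O:9][C:7](C(F)(F)F)=[CH:2][C:6](=[O:8])[O:3]1`. The forecaster pictured a four-atom chain from O9 through C7 and C2 to C6 meeting the two-atom carbonyl of the ketone.

The step drawn here, read from left to right, is a [4+2] cycloaddition of an alpha-oxoketene with a carbonyl compound to a 1,3-dioxin-4-one.

Partner A is `[O:8]=[C:6]=[CH:2][C:7](=[O:9])C(F)(F)F`, which bears C2, C6, C7, O8 and O9, and partner B is `C[C:10](=[O:3])c1cccc(Cl)c1`, which bears O3 and C10.

What can be read from the drawing alone? The product as drawn holds a six-membered ring. Two bonds form: O9-C10 and C6-O3. The bonds O9-C7, C2-C6 and C10-O3 each drop to a single bond, and C7-C2 rises to a double bond. C7 carries the trifluoromethyl group, while C10 carries a methyl group and a meta-chlorophenyl group. None of this says how the two new bonds share the work, how high the pass is, or where along the path the top lies.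

Which of the two new bonds should come on faster? The forecaster reasoned that C6 would be strongly electrophilic. It reasoned too that the trifluoroacetyl substituent would make C6 still poorer in electrons. O3 was thought to be the nucleophilic end of the ketone carbonyl. The forecaster expected C6-O3 to be substantially formed at the transition state. O9-C10 was expected to stay long, since O9 should be a weakly nucleophilic carbonyl oxygen and C10 would carry a methyl and an aryl group.

How high should the barrier be? The forecaster reasoned that a ketone would be a modest partner compared with an aldehyde. The chlorine should lower the basicity of O3 slightly. The trifluoromethyl group should strongly activate the ketene. Making two strong carbon-oxygen bonds and relieving the cumulated ketene should help as well. The forecaster inferred a single figure for the barrier from that balance. The forecaster judged that the transition state would be central, because one bond would be largely made while the other was still long.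

Each of these claims needs its own test, and the lengths are the plainest place to begin. How long is each new contact at the top of the path? The optimised transition state has C6-O3 at 1.93 Å at the transition state; the forecast of 1.80 Å for C6-O3 came out 0.13 Å too short, which counts as a hit. The remaining contact of the ring is O9-C10 at 2.32 Å. The forecast of 2.30 Å for O9-C10 came out 0.02 Å too short, which counts as a hit.

What scale do those distances belong to? The finished ring has C6-O3 at 1.38 Å at the product end of the path and O9-C10 at 1.44 Å.

A distance leaves open how much bonding is present, and that needs a separate measure. The bond orders are of Wiberg's kind, in the IAO basis and the charges are IAO charges, at B3LYP-D3(BJ)/def2-SVP. The two new contacts carry a bond order of 0.32 for C6-O3 at the transition state and a bond order of 0.10 for O9-C10. The chain of partner A has a bond order of 1.25 for C7-C2, a bond order of 1.40 for C2-C6 and a bond order of 1.64 for O9-C7. Outside that chain stand a bond order of 2.02 for O8-C6 and a bond order of 1.61 for C10-O3.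

How far has each new bond come? C6-O3 stands at 32% of its change in bond order, and O9-C10 stands at 11% of its change in bond order. On average the two forming bonds stand at 22% of their change in bond order, with a synchronicity of 0.51 at the transition state. At the transition state, C6-O3 is further along than O9-C10. And the place of the saddle point along the path? The blind forecast that the transition state would be central does not hold: the transition state is early.

That leaves the energy, and a convention has to be fixed for it. Now to the energies, where energies are given in electronic energy at ωB97M-V/def2-TZVP//B3LYP-D3(BJ)/def2-SVP in the gas phase, unless something else is named, and a barrier is counted from the separated molecules. What does it cost to bend each molecule into its shape at the top, and does that cost fall evenly? The electronic distortion energy of partner B at B3LYP-D3(BJ)/def2-SVP in the gas phase, 4.2 kcal/mol, is smaller than that of partner A, 15.6 kcal/mol. Against that cost stands an electronic interaction energy of -23.8 kcal/mol between the two distorted partners at the transition state at B3LYP-D3(BJ)/def2-SVP in the gas phase. What separates the two ends of the step? The calculation places between them a -28.2 kcal/mol reaction energy in electronic energy between the separate, relaxed molecules of the two sides at ωB97M-V/def2-TZVP//B3LYP-D3(BJ)/def2-SVP in the gas phase.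

How high, finally, is the pass itself? The climb from the associated pair comes out as a barrier in electronic energy above the complex of the two partners at ωB97M-V/def2-TZVP//B3LYP-D3(BJ)/def2-SVP in the gas phase that comes to 9.9 kcal/mol. Last comes a barrier in electronic energy above the separated molecules at ωB97M-V/def2-TZVP//B3LYP-D3(BJ)/def2-SVP in the gas phase that comes to 1.8 kcal/mol. The blind forecast of 17.0 kcal/mol for the barrier in electronic energy above the separated molecules at ωB97M-V/def2-TZVP//B3LYP-D3(BJ)/def2-SVP in the gas phase came out 15.2 kcal/mol too high.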